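Student: When the isopropenyl group moves from the carbonyl carbon to the nitrogen, what happens along the way, and how high is the climb?

Let us begin with what is drawn. The reactant is `C=[C:6](C)[C:9](=[O:4])/[CH:7]=[N:8]/N`. C9 is a carbonyl carbon: it carries O4, the isopropenyl carbon C6 on one side and C7 on the other. C6 bears a methyl group and a terminal methylene end. C7 carries one hydrogen and is doubly bonded to N8, and N8 carries an amino group. The product is `C=[C:6](C)[N:8](N)[CH:7]=[C:9]=[O:4]`. Comparing the two drawings, C9-C6 breaks and C6-N8 forms. C9-C7 rises to a double bond, and C7-N8 drops to a single bond. The isopropenyl group has thus moved two atoms along the chain from C9 over C7 to N8. At the transition state C6, C9, C7 and N8 make a ring of four atoms, and O4 stays outside it.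

What would one expect from these structures alone? A forecaster who saw only the drawings reasoned that a shift through such a tight cyclic arrangement should have no good orbital pathway. It reasoned that the migrating alkene carbon could lend its own double bond only with severe twisting. The forecaster judged the product side costly as well, since the conjugation between carbonyl and imine would be given up. On the sequence, the forecaster argued that the stretching of C9-C6 should be helped by O4 and by C7 taking up double-bond character toward C9. It thought that C6, having no lone pair, would not reach out to N8 soon, so the old bond was expected to give way before the new one. The forecaster assumed an energy-consuming reaction and therefore expected a late transition state. It pictured no intermediate, so the path should run in one stage.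

Now we follow the path itself. Two conventions come beforehand. On the energies: unless something else is named, an energy here is an electronic energy at B3LYP-D3(BJ)/def2-SVP in the gas phase, and a barrier is counted from the minimum at the reactant end of the path. On the bonds: by bond order is meant the Wiberg bond order in the IAO basis, by charge the IAO charge.

Look at the two bonds to C6 near the start of the stretch. 3% into the stretch of the path in which the bonds change, the electronic energy at B3LYP-D3(BJ)/def2-SVP in the gas phase stands at 32.0 kcal/mol above the minimum at the reactant end of the path; C6-N8 is 2.30 Å long (bond order 0.04), C9-C6 is 1.54 Å long (0.93).

Next, ask where the top lies. The transition state lies at 49% of the stretch of the path in which the bonds change. For the height of the top, the path shows a barrier in electronic energy above the minimum at the reactant end of the path at B3LYP-D3(BJ)/def2-SVP in the gas phase that comes to 78.4 kcal/mol. A single-point energy on the same geometries yields a barrier in electronic energy above the minimum at the reactant end of the path at ωB97M-V/def2-TZVP//B3LYP-D3(BJ)/def2-SVP in the gas phase that comes to 82.5 kcal/mol. Regarding that height, the blind forecast of 52.0 kcal/mol for the barrier in electronic energy above the minimum at the reactant end of the path at B3LYP-D3(BJ)/def2-SVP in the gas phase was 26.4 kcal/mol too low.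

On the product side, look again at the same two bonds and at the energy. 77% into the stretch of the path in which the bonds change, the electronic energy at B3LYP-D3(BJ)/def2-SVP in the gas phase stands at 54.5 kcal/mol above the minimum at the reactant end of the path; C6-N8 is 1.64 Å long (bond order 0.87), C9-C6 is 2.24 Å long (0.09).

Do the two bonds change one by one? For the new bond, C6-N8 reaches half of its change at 50% of the stretch of the path in which the bonds change. For the old bond, C9-C6 reaches half of its change at 47% of that stretch. The sequence: the blind forecast that C9-C6 would change before C6-N8 along the path stays open: the calculation does not settle it. As for the place of the top, the forecast that the transition state would be late does not hold: judged by how far the bond changes have come, the transition state is central. The forecast that the path would run in one stage holds: the path has a single stage.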